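`C[O:6][C:7]CC(F)(F)F.CC[SiH3:3]`

Which does C7 reach for first, the silicon or the hydrogen? I start from the drawing: `C[O:6][C:7]CC(F)(F)F.CC[SiH3:3]>>CC[SiH2:3][C@H:7](CC(F)(F)F)[O:6]C`. The step drawn here, read from left to right, is an insertion of a singlet carbene into the Si-H bond of a hydrosilane. Partner A is `C[O:6][C:7]CC(F)(F)F`, which bears O6 and C7, and partner B is `CC[SiH3:3]`, which bears H3 and Si3.

I read off the atoms. C7 carries two bonds as drawn, one to O6 of the methoxy group and one to a methylene carbon. That methylene carbon carries the trifluoromethyl group. Si3 bears an ethyl group and three hydrogens, and H3 is one of those hydrogens. Two bonds form: C7-Si3 and C7-H3. One breaks: Si3-H3. Silicon and hydrogen both end up on C7.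

I fix my terms now. Bond orders are Wiberg bond orders in the IAO basis and charges are IAO charges, at B3LYP-D3(BJ)/def2-SVP. Three questions stay open. How far has each bond come at the saddle point? Which partner gives electrons? How high is the climb?

I go to the saddle point, which has a single imaginary frequency of 127i cm-1. The optimised structure there has C7-Si3 at 2.25 Å and C7-H3 at 1.98 Å and Si3-H3 at 1.54 Å at the transition state. The path starts with Si3-H3 measuring 1.49 Å at the reactant end of the path. It ends with C7-Si3 measuring 1.91 Å at the product end of the path and C7-H3 measuring 1.11 Å.

Lengths are one measure. Now I turn to bond orders. The bond order of C7-H3 at the transition state, 0.18, is smaller than that of C7-Si3, 0.42. C7-Si3 has covered 45% of the way to its product bond order at the transition state, while C7-H3 has covered 19% of the way to its product bond order. Si3-H3 has covered 23% of the way to its product bond order. Silicon it is: C7-Si3 is further along than C7-H3 at the transition state. Where on the path am I? The three forming and breaking bonds have made 29% of their change in bond order on average at the transition state, and this is an early transition state. O6 sits right beside the reacting carbon, and I check it too. The calculation has a bond order of 1.36 for O6-C7 at the transition state.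

Now the electrons. I look at the orbitals of both partners: the gap from the HOMO of partner A to the LUMO of partner B at B3LYP-D3(BJ)/def2-SVP, 6.9 eV, and the gap from the HOMO of partner B to the LUMO of partner A at B3LYP-D3(BJ)/def2-SVP, 7.0 eV, are about the same. Then I count charge. Partner A has given up 0.07 e of charge at the transition state, and partner B has taken up 0.07 e of charge at the transition state. I check the carbon itself. The path starts with -0.03 e on C7 at the reactant end of the path and arrives at 0.02 e on C7 at the transition state.

Last comes the height. The level is ωB97M-V/def2-TZVP//B3LYP-D3(BJ)/def2-SVP in the gas phase, the energies are given in electronic energy and a barrier is counted from the complex of the two partners, unless something else is named. The climb comes out as a 4.6 kcal/mol barrier at ωB97M-V/def2-TZVP//B3LYP-D3(BJ)/def2-SVP in the gas phase, in electronic energy, above the complex of the two partners. Where does the step end? The calculation places it at a reaction energy of -61.3 kcal/mol at ωB97M-V/def2-TZVP//B3LYP-D3(BJ)/def2-SVP in the gas phase, in electronic energy, between the minima at the two ends of the path.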